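Start at the reactant end of the path, with the structure itself and nothing assumed about it: `CC(=O)N(C)[C:9]1=[CH:1][C@@H:4](C)[N:6]=[N:5][CH2:3]1`. Its ring has six atoms: C9, C1, C4, N6, N5 and C3. C9 and C1 share a carbon-carbon double bond, and N5 and N6 share a nitrogen-nitrogen double bond. C4 carries a methyl group and a hydrogen, and C3 is a methylene carbon. On C9 stands an amide nitrogen that bears a methyl group and an acetyl group. The drawn reaction, in full, is `CC(=O)N(C)[C:9]1=[CH:1][C@@H:4](C)[N:6]=[N:5][CH2:3]1>>CC(=O)N(C)[C:9](/[CH:1]=[CH:4]/C)=[CH2:3].[N:6]#[N:5]`.

The step drawn here, read from left to right, is a retro-Diels-Alder loss of dinitrogen from a 3,6-dihydropyridazine to a diene.

Read the two sides against each other, atom by atom. C4-N6 breaks. C3-N5 breaks. That leaves N5 and N6 with no carbon partner, and they stand on the right as `N#N`. The four ring carbons stay joined as a chain, `[CH2:3]=[C:9](/[CH:1]=[CH:4]/C)N(C)C(C)=O`. In that chain C4-C1 rises to a double bond, C9-C3 rises to a double bond, and C1-C9 drops to a single bond.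

A careful reader will want three things settled, and the drawing settles none of them. How high does the energy stand on the way? Where, along the stretch in which the bonds change, does the transition state lie? And do C4-N6 and C3-N5 change together, or one after the other? The two bonds start from different carbons: C4 bears the methyl group, and C3 bears two hydrogens. That difference is a reason to ask and gives no answer.

Any answer needs its terms fixed. Energies are given in electronic energy at B3LYP-D3(BJ)/def2-SVP in the gas phase, unless something else is named, and a barrier is counted from the minimum at the reactant end of the path. In the same way, charges are IAO charges and bond orders are Wiberg bond orders in the IAO basis.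

Look now at the two carbon-nitrogen bonds on the climb. At 25% of the stretch of the path in which the bonds change the electronic energy at B3LYP-D3(BJ)/def2-SVP in the gas phase is 8.4 kcal/mol above the minimum at the reactant end of the path, with C4-N6 at 1.83 Å (bond order 0.59), C3-N5 at 1.80 Å (0.63).

A point on the path is one thing and the transition state is another, and the two have to be kept apart. Where, then, does the transition state lie? The transition state comes at 26% of the stretch of the path in which the bonds change. Judged by how far the bond changes have come, the transition state is early.

How high is it? The calculation finds a barrier in electronic energy above the minimum at the reactant end of the path at B3LYP-D3(BJ)/def2-SVP in the gas phase that comes to 8.4 kcal/mol. Right beside it stands a barrier in electronic energy above the minimum at the reactant end of the path at ωB97M-V/def2-TZVP//B3LYP-D3(BJ)/def2-SVP in the gas phase that comes to 11.7 kcal/mol.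

That leaves the question of sequence. Each bond has to be tracked on its own, since the drawing gave the two carbons different neighbours. Along the path C4-N6 and C3-N5 change together. For the position of each change, C4-N6 reaches half of its change at 33% of the stretch of the path in which the bonds change, and C3-N5 reaches half of its change at 35% of that stretch. At the saddle point itself, C4-N6 and C3-N5 are about equally far along at the transition state. How many stages does the path hold? Along the path the bonds change in one stage.

The same two distances are the thing to look at next, and at 99% of the stretch of the path in which the bonds change the electronic energy at B3LYP-D3(BJ)/def2-SVP in the gas phase is 22.0 kcal/mol below the minimum at the reactant end of the path, with C4-N6 at 2.51 Å (bond order 0.05), C3-N5 at 2.56 Å (0.05). The point at 99% of that stretch is not the path's end: its energy stands 10.5 kcal/mol above the minimum at the product end of the path. The step comes with a -32.5 kcal/mol reaction energy in electronic energy between the minima at the two ends of the path at B3LYP-D3(BJ)/def2-SVP in the gas phase.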